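The bonds to be made and broken are read from the reaction as drawn, `CN(C)[C@H]1[C@H](C#N)[C@H:7]2[N:6]=[N:2][C@:8]1(C)[N:5]=[N:4]2>>CN(C)[C@H]1[C@H](C#N)[CH:7]=[N:6][N:2]=[C:8]1C.[N:4]#[N:5]`. As drawn, from left to right, this step is a retro-Diels-Alder loss of dinitrogen from the bridged adduct of an azine and an alkene or allene. The reactant `CN(C)[C@H]1[C@H](C#N)[C@H:7]2[N:6]=[N:2][C@:8]1(C)[N:5]=[N:4]2` is a bicycle with C7 and C8 as its bridgeheads. Three two-atom bridges join them: the double bond N6-N2, with N6 on C7 and N2 on C8; the double bond N5-N4, with N4 on C7 and N5 on C8; and a saturated two-carbon bridge. Any two of these bridges make up a six-membered ring. C7 bears a hydrogen atom and C8 a methyl group. In the carbon bridge, the carbon bonded to C7 bears the cyano group and the carbon bonded to C8 bears the dimethylamino group. Two bonds break, C8-N5 and N4-C7, and no bond forms between atoms that were apart. N5-N4 rises to a triple bond, and this pair of atoms becomes the dinitrogen `N#N`. C8-N2 and C7-N6 each rise to a double bond, while N6-N2 drops to a single bond. The new molecule `C[C:8]1=[N:2][N:6]=[CH:7][C@@H](C#N)[C@@H]1N(C)C` is a six-membered ring of C7, N6, N2, C8 and the two bridge carbons. One level throughout, B3LYP-D3(BJ)/def2-SVP, gas phase, geometries and harmonic frequencies included; in this class one molecule passes through the saddle point; each barrier is taken from the reactant at its lowest located minimum. A barrier with zero-point energy is the electronic barrier plus the change in the energy that vibrations retain at absolute zero. A barrier of 6.8 kcal/mol with zero-point energy stands beside this step's electronic barrier of 8.7 kcal/mol: the correction is -1.9 kcal/mol. -1.9 kcal/mol is the median correction over 562 of the class's steps, and -2.0 kcal/mol to -1.7 kcal/mol holds four in five of them; the step told here lies inside that range. Expect a further step's barrier with zero-point energy to be its electronic barrier less 1.9 kcal/mol, with a margin of 0.2 kcal/mol, as in at least four of five counted steps of the class. 8.7 kcal/mol less 1.9 kcal/mol leaves 6.8 kcal/mol; computed: 6.8 kcal/mol; the gap, 0.0 kcal/mol, lies inside the margin.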